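`O[CH:5]=[CH2:2].C[CH2:1][CH2:7]N`

A hydroxyl group sits on C5 and an amino group on C7 in `O[CH:5]=[CH2:2].C[CH2:1][CH2:7]N>>C/[CH:1]=[CH:7]/N.O[CH2:5][CH3:2]`. A class means here the same pattern of bonds that form, break or change their order, between the same elements; its members are steps of two public data sets, computed anew.

What are the two molecules? One is vinyl alcohol, `[CH2:2]=[CH:5]O`, a two-carbon alkene. Its C5 bears the hydroxyl group and one hydrogen, and C2 is its methylene end. The other is propylamine, `C[CH2:1][CH2:7]N`, a saturated chain of three carbons. C7 carries the amino group and two hydrogens, one of them H7. C1, its neighbour, carries the methyl group and two hydrogens, one of them H1. Neither molecule holds a ring or a formal charge.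

Which bonds change? Two hydrogens pass from propylamine to vinyl alcohol, and no carbon of one molecule becomes bonded to a carbon of the other. H7 passes from C7 to C5: H7-C7 breaks and C5-H7 forms. H1 passes from C1 to C2: H1-C1 breaks and C2-H1 forms. Two bonds break and two form, all of them bonds to hydrogen.

Which atoms make up the transition state? At the saddle point the reacting atoms C5, H7, C7, C1, H1 and C2 form a ring of six atoms.

What is new in the products? C7-C1 rises to a double bond and C5-C2 drops to a single bond. Propylamine has become the enamine `C/[CH:1]=[CH:7]/N`, drawn with its methyl and amino groups trans, and C1 and C7 now bear one hydrogen each. Vinyl alcohol has become ethanol, `[CH3:2][CH2:5]O`, with C5 now bearing two hydrogens beside the hydroxyl group and C2 now a methyl group.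

Counted from the separated molecules: electronic energies, gas phase, geometries from B3LYP-D3(BJ)/def2-SVP throughout. The barrier of this step: 50.7 kcal/mol at B3LYP/def2-SVP; 45.0 kcal/mol at B3LYP-D3(BJ)/def2-SVP; the move, -5.7 kcal/mol. Among the 71 steps of its class computed alike the median move is -5.7 kcal/mol; between -6.9 kcal/mol and -4.7 kcal/mol lie eight of ten: this step lies inside that span. The barrier at B3LYP/def2-SVP with the class's median added came within 1.2 kcal/mol of the barrier at B3LYP-D3(BJ)/def2-SVP in eight of ten or more of these steps: allow for as much on a next step of the class. On this step itself 50.7 kcal/mol with the median added gives 45.0 kcal/mol, 0.0 kcal/mol from the 45.0 kcal/mol at B3LYP-D3(BJ)/def2-SVP: within that allowance; with nothing added the two barriers lie 5.7 kcal/mol apart; this step is one of the 71 steps counted.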